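Here is the structure you have to read: `c1c[nH]c([C@H]2C[CH2:3][c:2]3c2cc[cH:9][c:5]3-[c:1]2[c:6]([CH3:4])on[cH:10]2)n1`

Start at the far end, with the imidazole, a five-membered aromatic ring holding two nitrogens. The carbon between those nitrogens is bonded to a ring carbon of an indane, and that carbon sits in the saturated five-membered ring. Follow that ring through two methylene carbons, the second carrying H3, and you arrive at C2, where it fuses to the benzene ring. Step from C2 to its neighbour C5, whose other ring neighbour is C9. At C5 you leave the indane, for C5 is bonded to C1 of an isoxazole, a five-membered ring holding adjacent oxygen and nitrogen atoms. What does that ring do? The step is a turn around the bond that joins two aromatic rings, through the flat form. Next to the axis, C6 bears a methyl group, C10 bears a hydrogen, C2 belongs to a fused ring and C9 bears a hydrogen. What meets what along the way? Going through the plane brings C6 past C9 and C10 past C2. Energies and geometries rest on OrbMol v2 (a neural network potential).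

The forecaster, shown only the drawing and the motion, saw a biaryl with two substituted ortho positions but judged it a soft one. The five-membered isoxazole splayed its exterior angles, which moved the methyl and H10 away from the partner ring, and the fused ring tied back the methylene on C2. In this flat form the forecaster found the larger contacts staggered across the two sides, with the methyl meeting H9 and H10 meeting H3, while the serious methyl-against-methylene meeting belonged to the other flat form. Each contact still looked tight, and some bond-angle bending was expected to relieve it. Conjugation across the bond seemed to give only a little back at planarity, the isoxazole being a modest partner. The forecaster therefore pictured a moderate barrier and a minimum clearly twisted but short of perpendicular, with conjugation still favouring some flattening and the ortho groups only moderate.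

Now turn to the calculation. How tall is the barrier? The scale is gas-phase electronic energy, from the starting form. The path crosses a saddle point 3.6 kcal/mol above the start. The path began from a single starting conformer. On the barrier the forecaster offered 5.5 kcal/mol, which is 1.9 kcal/mol too high. The potential approximates ωB97M-V/def2-TZVPD. And where does the path finish? The end lies at 0.7 kcal/mol against the start, which counts as level.

What shape does the molecule take along the way? At the transition state the angle between the two ring planes comes to 7°; it is about 45° in the first minimum and about 55° in the second minimum. For the twist at the start the guess was 54°, about 9° too wide. The torsion C6-C1-C5-C2 measures 172° at the saddle point. What about the two contacts you traced? Where C6 passes C9, the nearest approach is H4···H9 at 2.19 Å. Where C10 passes C2, H10···H3 closes to 1.99 Å at the saddle point. And the framework at the axis? The angle C10-C1-C5 stays at 129° throughout. C1-C5 goes from 1.47 Å in the first minimum to 1.48 Å at the saddle and to 1.47 Å in the second minimum. The passage with C6 facing C2 was not computed.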